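`C/[N:8]=[CH:6]\N.N/[CH:9]=[CH:7]/O`

An amino group sits on C6, a methyl group on N8, a hydroxyl group on C7 and another amino group on C9 in `C/[N:8]=[CH:6]\N.N/[CH:9]=[CH:7]/O>>C[N:8]1[CH:6](N)[CH:7](O)[CH:9]1N`.

A class here gathers steps in which the same bonds change; in this step a carbon-carbon bond forms, a carbon-nitrogen bond forms, a carbon-carbon double bond becomes a single bond and a carbon-nitrogen double bond becomes a single bond; its fellow members are steps that start from two molecules, from a public data set, recomputed here. For the class it counts which bonds change and which of them share an atom, nothing else in the molecules; no member has more than 10 non-hydrogen atoms.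

Which bonds do the two molecules bring? `C/[N:8]=[CH:6]\N` brings the double bond C6-N8, and C6 also carries one hydrogen. `N/[CH:9]=[CH:7]/O` brings the double bond C7-C9, and C7 and C9 carry one hydrogen each.

Which atoms join? C6 meets C7, and C6-C7 forms. N8 meets C9, and N8-C9 forms. C6-N8 drops to a single bond, and C7-C9 drops to a single bond. At the saddle point the reacting atoms form a ring of four atoms.

What is new in the product `C[N:8]1[CH:6](N)[CH:7](O)[CH:9]1N`? It holds a saturated four-membered ring with one nitrogen in it. N8 now bears three single bonds, to its methyl group, to C6 and to C9. The two amino groups stand on the ring carbons next to N8, and the hydroxyl group stands on the ring carbon opposite N8.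

Both barriers are electronic energies in the gas phase, counted from the separated molecules, on geometries from B3LYP-D3(BJ)/def2-SVP.

-6.8 kcal/mol: by so much this step's barrier moves from B3LYP/def2-SVP, 52.2 kcal/mol, to B3LYP-D3(BJ)/def2-SVP, 45.4 kcal/mol. Eight of ten of the 85 steps of its class computed alike show a move between -8.4 kcal/mol and -5.9 kcal/mol, with a median of -7.2 kcal/mol: this step lies inside that span. What to allow for on a next step of this class computed alike: 1.3 kcal/mol around the barrier at B3LYP/def2-SVP with the class's median added, as in eight of ten or more of these steps. This step's own barriers, 52.2 kcal/mol at B3LYP/def2-SVP and 45.4 kcal/mol at B3LYP-D3(BJ)/def2-SVP, differ by 6.8 kcal/mol; the sum with the median, 45.0 kcal/mol, is 0.4 kcal/mol off, within the allowance. This step is one of the 85 steps counted.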